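On seeing `c1cccc(O[C@:4](OC(C)(C)C)([NH2+:7][C@@]2([C@H]3[C@@H](CC2)[C@@H]3C(O)=O)C(NCC(=O)O)=O)[O-:8])c1.[nH:10]1cccc[c:1]1=[O:3]>>C1[C@H]2[C@@H]([C@H]2[C@]([NH:7][C@@:4](Oc2ccccc2)([OH:8])OC(C)(C)C)(C(NCC(O)=O)=O)C1)C(=O)O.c1ccc[c:1]([n:10]1)[OH:3]`, the forecaster thought that a charge-separated adduct should be very high in energy in the gas phase.

What do the structures hold? In kind, the step is a proton relay via 2-pyridone that turns a zwitterionic tetrahedral adduct into the neutral one. In the substrate, C4 bears a tert-butoxy group, a phenoxy group, N7 and O8. N7 carries H7 and a positive charge, and O8 carries a negative charge. In the pyridone, N10 bears H10 and C1 bears O3. In the products, O8 bears the former H10, O3 bears the former H7, and neither N7 nor O8 is charged. Two bonds form, O8-H10 and H7-O3. Two break, N7-H7 and N10-H10.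

How high should the barrier be? The forecaster reasoned that the neutralisation should release a good deal of energy. It concluded that the saddle point should lie low. The forecaster judged that the main cost should be moving two protons and briefly disturbing the tautomer that the pyridone prefers.

What should the two moving protons look like at the transition state? The forecaster judged the oxyanion at O8 to be the strongest base present and the ammonium at N7 to be a strong acid. It concluded that both transfers should be well advanced at the transition state. It expected O8-H10 to be somewhat longer than a normal hydroxyl bond. It expected N7-H7 to be clearly stretched, with H7 roughly shared between N7 and O3.

How high is the barrier in the calculation?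

The source of both geometries and energies is a neural network potential named OrbMol v2. Throughout, values are gas-phase electronic energy, measured from the path's first minimum; at the start of the path the molecules lie together as one complex. The computation returns a 4.8 kcal/mol barrier. The blind forecast of 3.5 kcal/mol for the barrier ended up 1.3 kcal/mol too low. The step as a whole comes with a reaction energy that comes to -3.1 kcal/mol from start to end of the path, the products staying together as one complex. The start is one located arrangement of the partners, in one conformer, which need not be the lowest.

GFN2-xTB supplied the bond orders, of Wiberg's kind. Where does H10 stand at the saddle point? The pyridone contributes N10-H10 at 1.05 Å at the start of the path. The next picture has an N10-H10 length of 1.35 Å at the saddle and a bond order of 0.36 for N10-H10. On the receiving side, O8 meets H10 with an O8-H10 length of 1.15 Å in the transition structure. The forecast of 1.17 Å for O8-H10 proved 0.02 Å too long. The same contact carries a bond order of 0.50 for O8-H10. The product has O8-H10 of length 0.99 Å in the path's last minimum.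

And where does H7 stand? On its receiving side, O3 meets H7 with H7-O3 of length 1.45 Å in the transition state and a bond order of 0.22 for H7-O3. The product has H7-O3 measuring 0.99 Å at the end of the path.

What of the bonds between heavy atoms beside the moving protons? The saddle point has a bond order of 1.13 for C4-O8 at the saddle and a bond order of 1.33 for O3-C1.

Last comes the bond that H7 leaves, which carries a bond order of 0.67 for N7-H7. The substrate has an N7-H7 length of 1.05 Å at the start of the path, and the next picture has N7-H7 of length 1.11 Å in the transition structure. The guess of 1.22 Å for N7-H7 proved 0.11 Å too long. By both length and bond order, H7 is less evenly shared at the saddle point than forecast, staying mostly on N7. The potential stands in for ωB97M-V with def2-TZVPD. A shift fitted to DFT on like steps lowered the energy of the saddle point by three tenths of a kcal/mol. The electronic energies include no zero-point energy, while a hydrogen moves in this step. The drawing leaves out a hydrogen bond from a hydrogen on nitrogen of the substrate to O3, present at the start and at the transition state.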